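`C[N:4]1[C:9](=[O:7])[C:2](=[O:5])[CH:6]=[C:3]1c1cccc(F)c1`

The forecaster pictured the carbon C9 flanked by the ring nitrogen N4 and the carbonyl carbon C2. I set the step down as drawn: `C[N:4]1[C:9](=[O:7])[C:2](=[O:5])[CH:6]=[C:3]1c1cccc(F)c1>>C/[N:4]=[C:3](\c1cccc(F)c1)[CH:6]=[C:2]=[O:5].[C-:9]#[O+:7]`.

I check the left side atom by atom. The ring has five members: N4, C9, C2, C6 and C3. N4 carries a methyl group. C9 carries O7 as a carbonyl oxygen. C2 carries O5 in the same way. Two carbonyl carbons therefore sit side by side in the ring. C6 bears one hydrogen and is double-bonded to C3. C3 carries the fluorophenyl group.

Now the right side. The ring is gone. N4 keeps its methyl group and is double-bonded to C3. C3 keeps the fluorophenyl group. C6 is double-bonded to C2, and C2 still bears O5. C9 and O7 stand apart as carbon monoxide.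

I commit to the bookkeeping. Two bonds break as drawn: N4-C9 and C9-C2. Both sit on C9, so C9 ends with no bond to the ring. N4-C3 rises to a double bond. C2-C6 rises to a double bond. C6-C3 drops to a single bond. C9-O7 rises to a triple bond.

The step drawn here, read from left to right, is a loss of carbon monoxide from a pyrrole-2,3-dione to an imidoylketene.

What can a mind do with this and no computer? I follow the forecaster. The forecaster thought that the two bonds on C9 would differ in character. It reasoned that C9-C2 would be intrinsically weak because it joins two carbonyl carbons. It argued that N4-C9 would be an amide bond reinforced by the nitrogen lone pair. The forecaster also reasoned that N4 could start its new double bond to C3 only once electron density flowed out of the ring. It concluded that C9-C2 should stretch a long way at the transition state and that N4-C9 should lengthen by a smaller amount.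

The energy came next. The forecaster reasoned that the driving force would be weak. It expected the ketene and the imine to repay only part of what the ring and the amide link would give up. The forecaster reasoned from this to a figure for the barrier.

The shape of the saddle point was the last question. The forecaster pictured one bond well along and the other only beginning. It concluded that the transition state should be central.

Now the calculation, one item at a time. I need the convention for the energies. Energies are given in electronic energy at ωB97M-V/def2-TZVP//B3LYP-D3(BJ)/def2-SVP in the gas phase, unless something else is named, and a barrier is counted from the reactant at its lowest located minimum.

I start with the two ends of the step. For the whole step the calculation gives a reaction energy in electronic energy between the separate, relaxed molecules of the two sides at ωB97M-V/def2-TZVP//B3LYP-D3(BJ)/def2-SVP in the gas phase that comes to 30.5 kcal/mol.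

How high is the top of the climb? The computed path has a 43.1 kcal/mol barrier in electronic energy above the reactant at its lowest located minimum at ωB97M-V/def2-TZVP//B3LYP-D3(BJ)/def2-SVP in the gas phase. The blind forecast of 36.0 kcal/mol for the barrier in electronic energy above the reactant at its lowest located minimum at ωB97M-V/def2-TZVP//B3LYP-D3(BJ)/def2-SVP in the gas phase came out 7.1 kcal/mol too low.

How is the path built? The path runs in one stage.

I take the two bonds on C9 one at a time. This bond comes up now: N4-C9. The optimised reactant has an N4-C9 distance of 1.40 Å at the reactant end of the path. The path then brings an N4-C9 distance of 2.08 Å at the transition state. The forecast of 1.75 Å for N4-C9 came out 0.33 Å too short.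

I move to the bond between the two carbonyl carbons. Here I begin with a C9-C2 distance of 1.57 Å at the reactant end of the path. Next comes a C9-C2 distance of 2.29 Å at the transition state. The forecast of 2.15 Å for C9-C2 came out 0.14 Å too short, which counts as a hit.

Distances are settled. I want the bonding itself now. The bond orders are of Wiberg's kind, in the IAO basis and the charges are IAO charges, at B3LYP-D3(BJ)/def2-SVP. The bond order of N4-C9 at the transition state, 0.32, is larger than that of C9-C2, 0.23.

I walk along the chain that stays behind. The saddle point carries an N4-C3 bond order of 1.67 at the transition state and a C2-C6 bond order of 1.51. Then comes a C6-C3 bond order of 1.15. On the two oxygen ends I find a C9-O7 bond order of 2.32 and a C2-O5 bond order of 2.00.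

Charges are the next thing I check, atom by atom. For N4 I pair a charge of -0.17 e on N4 at the reactant end of the path with a charge of -0.23 e on N4 at the transition state. The departing carbon has a charge of 0.38 e on C9 at the reactant end of the path beside a charge of 0.17 e on C9 at the transition state. Its ring neighbour has a charge of 0.30 e on C2 at the reactant end of the path beside a charge of 0.44 e on C2 at the transition state.

One question remains. How far have the two breaking bonds come? N4-C9 has covered 73% of the way to its product bond order. C9-C2 has covered 74% of the way to its product bond order. On average the two breaking bonds stand at 73% of their change in bond order. The calculation adds a synchronicity of 0.99 at the transition state. The two bonds break more evenly than in the forecaster's picture of one well along and the other only beginning. The blind forecast that the transition state would be central does not hold: the transition state is late.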